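For the step `c1cccc(CN(Cc2cc[c:6](/C=C3\Oc4cc(c(cc4C3=O)OC)OC)[cH:4][c:10]2[O:3][C:7](C)([CH:5]=[CH2:9])C)C)c1>>[C@@H:4]1([CH2:9][CH:5]=[C:7](C)C)[C:10](=[O:3])C(=CC=[C:6]1/C=C1\Oc2cc(OC)c(cc2C1=O)OC)CN(C)Cc1ccccc1`, how high is the barrier, and how long are C9-C4 and C7-O3 in the transition structure?

On seeing the structures, the forecaster thought that giving up the benzene ring for a cyclohexadienone would be costly. It reasoned that the tertiary centre at C7 would make C7-O3 a weak bond. It expected the allyl-like fragment at C7 to be well stabilised. The forecaster concluded that the barrier should be considerably lower than for an unsubstituted allyl aryl ether. It judged that the conjugated acceptor at C6 would help only slightly. The forecaster reasoned that cleavage of C7-O3 would run ahead of bond formation at C4. It thought that the tertiary centre would tolerate positive, radical-like character. It argued that the ring carbon would resist giving up the benzene ring. The forecaster inferred that C7-O3 should be stretched at the saddle point. It assumed that C9-C4 would be longer there than in the parent allyl case.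

Now the structures as drawn. In the reactant, O3 links C10 of the benzene ring to C7, and C7 carries two methyl groups and a vinyl group made of C5 and C9. C4 is the ring carbon between C10 and C6, and it bears a hydrogen. C6 carries the conjugated side chain. In the product, C4 carries a chain of C9, C5 and C7, and O3 is the carbonyl oxygen on C10. C9-C4 forms and C7-O3 breaks. O3-C10 and C5-C7 each rise to a double bond, while C9-C5, C10-C4 and C4-C6 each drop to a single bond.

As drawn, the step is a Claisen shift of an allyl aryl ether.

Both energies and geometries were computed with OrbMol v2, which is a neural network potential.

Numbers mean gas-phase electronic energy, measured from the reactant-side minimum.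

This step carries a reaction energy of 5.6 kcal/mol between the minima at either end. For the climb to the saddle point the calculation returns a barrier that comes to 32.7 kcal/mol, and the blind forecast of 29.0 kcal/mol for the barrier lay 3.7 kcal/mol too low. The barrier comes from a single initial conformer.

The bonds at the saddle point come next. The Wiberg bond orders are those of GFN2-xTB. The two bonds that form and break stand at a bond order of 0.34 for C9-C4 in the transition structure and a bond order of 0.26 for C7-O3. Around C10 and C4 the computed structure has a bond order of 1.21 for C10-C4, a bond order of 1.22 for C4-C6 and a bond order of 1.44 for O3-C10. In the chain it shows a bond order of 1.41 for C5-C7 and a bond order of 1.49 for C9-C5.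

Turning to lengths, the reactant has C7-O3 measuring 1.46 Å at the path's reactant end and the saddle point has C7-O3 at 2.15 Å in the transition state. The forecast of 2.30 Å for C7-O3 was 0.15 Å too long.

For the carbon-carbon bond, the product has C9-C4 measuring 1.57 Å at the path's product end. The saddle point has C9-C4 at 2.18 Å at the saddle point, and the forecast of 2.50 Å for C9-C4 proved 0.32 Å too long. The potential was built to copy ωB97M-V in def2-TZVPD. A shift fitted to DFT on similar steps lowered the energy of the saddle point by three tenths of a kcal/mol.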